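Notes to self on `F[C:9]([CH:1]=[CH2:8])=[CH2:5].C[C:7]([N+](=O)[O-])=[CH2:3]>>C[C@:7]1([N+](=O)[O-])[CH2:8][CH:1]=[C:9](F)[CH2:5][CH2:3]1`. Start from the drawing. The diene `[CH2:8]=[CH:1][C:9](=[CH2:5])F` carries a fluorine on C9, one of its two inner carbons; C1 next to it bears only hydrogen, and both ends, C8 and C5, are plain methylene groups. The alkene `[CH2:3]=[C:7](C)[N+](=O)[O-]` has a methyl group and a nitro group on the same carbon, C7, while C3 is an unsubstituted methylene end.

Bond bookkeeping, straight from the two sides of the equation. C8-C7 forms and C5-C3 forms, so a six-membered carbocycle closes in `C[C@:7]1([N+](=O)[O-])[CH2:8][CH:1]=[C:9](F)[CH2:5][CH2:3]1`. C8-C1 drops to a single bond, C9-C5 drops to a single bond, C7-C3 drops to a single bond. C1-C9 rises to a double bond, and the fluorine ends up on that ring alkene. C7 becomes a quaternary centre holding methyl, nitro, C8 and C3. At the saddle point the reacting atoms form a ring of six atoms, and the approach located is the exo one.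

The saddle point and the minima on both sides were optimised at B3LYP-D3(BJ)/def2-SVP; the other levels are single points on those structures. Questions to keep open. How high is the barrier at the geometry's own level? What does each of the other levels make of it? How does the reaction energy come out at each level?

Convention before any energy: unless something else is named, an energy here is an electronic energy at B3LYP-D3(BJ)/def2-SVP in the gas phase, and a barrier is counted from the separated molecules.

For the barriers, with the saddle point and the minima on both sides kept as optimised at B3LYP-D3(BJ)/def2-SVP, the barrier in electronic energy above the separated molecules in the gas phase comes to 10.9 kcal/mol at B3LYP-D3(BJ)/def2-SVP, 19.1 kcal/mol at B3LYP/6-31G(d), 9.9 kcal/mol at B3LYP-D3(BJ)/6-31G(d) and 14.5 kcal/mol at B3LYP-D3(BJ)/def2-TZVP.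

Reaction energies, same order of levels. At the geometry's own level the product side shows a reaction energy in electronic energy between the separate, relaxed molecules of the two sides at B3LYP-D3(BJ)/def2-SVP in the gas phase that comes to -48.7 kcal/mol. The next single point yields a reaction energy in electronic energy between the separate, relaxed molecules of the two sides at B3LYP/6-31G(d)//B3LYP-D3(BJ)/def2-SVP in the gas phase that comes to -39.6 kcal/mol. Then comes a reaction energy in electronic energy between the separate, relaxed molecules of the two sides at B3LYP-D3(BJ)/6-31G(d)//B3LYP-D3(BJ)/def2-SVP in the gas phase that comes to -48.1 kcal/mol. The remaining level has a reaction energy in electronic energy between the separate, relaxed molecules of the two sides at B3LYP-D3(BJ)/def2-TZVP//B3LYP-D3(BJ)/def2-SVP in the gas phase that comes to -40.8 kcal/mol.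

Now the shifts of the barrier against the geometry's own level, again in that order. In electronic energy in the gas phase, the change from B3LYP-D3(BJ)/def2-SVP to B3LYP/6-31G(d)//B3LYP-D3(BJ)/def2-SVP raises the barrier, counted from the separated molecules, by 8.3 kcal/mol. In electronic energy in the gas phase, the change from B3LYP-D3(BJ)/def2-SVP to B3LYP-D3(BJ)/6-31G(d)//B3LYP-D3(BJ)/def2-SVP moves the barrier, counted from the separated molecules, by 1.0 kcal/mol, which counts as about the same. In electronic energy in the gas phase, the change from B3LYP-D3(BJ)/def2-SVP to B3LYP-D3(BJ)/def2-TZVP//B3LYP-D3(BJ)/def2-SVP raises the barrier, counted from the separated molecules, by 3.6 kcal/mol. Outside that comparison, ωB97M-V/def2-TZVP, which benchmarks usually find more accurate, gives this step a barrier of 18.4 kcal/mol and a reaction energy of -49.8 kcal/mol on the same geometries.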